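At the reactant end of the path stands a single anion, and the step as drawn runs `O=[N+]([O-])c1cc2[c:1]([C:10](=[O:7])[O-:8])[n:5][o:2][c:9]2cc1F>>[O:7]=[C:10]=[O:8].O=[N+]([O-])c1cc([C:1]#[N:5])[c:9]([O-:2])cc1F`.

As drawn, from left to right, this step is a Kemp decarboxylation, in which a 1,2-benzisoxazole-3-carboxylate loses carbon dioxide as the N-O bond breaks, drawn as one step.

Read the left side by its labels. C1, N5, O2, C9 and one unlabelled carbon make up a five-membered ring, and C9 and that unlabelled carbon are shared with a six-membered benzene ring. Within the five-membered ring N5 is joined to O2, and O2 to C9. C1 carries the carboxylate carbon C10, with O7 and O8 on it, and O8 is drawn as the anionic oxygen. On the benzene ring a nitro group stands opposite C9, with a fluorine on the next carbon.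

The right side has two molecules. C10 has left with O7 and O8 as carbon dioxide, with C10-O8 going from a single to a double bond. C1 and N5 are now the cyano group, joined by a triple bond, and O2 is the anionic oxygen on C9. Two bonds break as drawn, C10-C1 and N5-O2, and every other bond between labelled atoms in the products stands in the reactant already. The nitro group and the fluorine are drawn alike on both sides.

The drawing leaves open how the path runs between these two sides. To follow it, two conventions come in. What follows is electronic energy at B3LYP-D3(BJ)/ma-def2-SVP (with p functions on hydrogen) in a conductor-like polarizable continuum model of acetonitrile, with each barrier counted from the minimum at the reactant end of the path, wherever nothing else is named; the geometries were optimised in that medium too. By bond order is meant the Wiberg bond order in the IAO basis, by charge the IAO charge.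

The atoms to watch are C10 and C1, then N5 and O2. The point at 3% of the stretch of the path in which the bonds change has an electronic energy at B3LYP-D3(BJ)/ma-def2-SVP (with p functions on hydrogen) in a conductor-like polarizable continuum model of acetonitrile of 3.7 kcal/mol above the minimum at the reactant end of the path, with 1.56 Å for C10-C1 (bond order 0.86), 1.49 Å for N5-O2 (0.95).

Where does the transition state lie? The transition state is reached at 49% of the stretch of the path in which the bonds change.

How high does the path stand there? The climb comes out as a 14.6 kcal/mol barrier at B3LYP-D3(BJ)/ma-def2-SVP (with p functions on hydrogen) in a conductor-like polarizable continuum model of acetonitrile, in electronic energy, above the minimum at the reactant end of the path. Beside it stands a 23.1 kcal/mol barrier at ωB97M-V/def2-TZVP//B3LYP-D3(BJ)/ma-def2-SVP (with p functions on hydrogen) in a conductor-like polarizable continuum model of acetonitrile, in electronic energy, above the minimum at the reactant end of the path.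

How far have the two breaking bonds come at that saddle point? At the transition state the two breaking bonds stand, on average, at 49% of their change in bond order; under 40% counts as early and over 60% as late, so it is central; the per cent of the stretch measures something else, the place on the way.

And which of them has come further there? At the transition state, C10-C1 is less advanced than N5-O2.

Do C10-C1 and N5-O2 change together or one after the other? Along the path C10-C1 lags behind N5-O2. N5-O2 is half changed at 41% of the stretch of the path in which the bonds change, and C10-C1 is half changed at 57% of that stretch. Along the path the bonds change in one stage.

Back to C10-C1 and N5-O2. The point at 99% of the stretch of the path in which the bonds change has an electronic energy at B3LYP-D3(BJ)/ma-def2-SVP (with p functions on hydrogen) in a conductor-like polarizable continuum model of acetonitrile of 4.7 kcal/mol below the minimum at the reactant end of the path, with 2.26 Å for C10-C1 (bond order 0.07), 2.47 Å for N5-O2 (0.04). The path goes on beyond the point at 99% of that stretch: the energy there is still 30.1 kcal/mol above the minimum at the product end of the path. The calculation gives a -34.8 kcal/mol reaction energy at B3LYP-D3(BJ)/ma-def2-SVP (with p functions on hydrogen) in a conductor-like polarizable continuum model of acetonitrile, in electronic energy, between the minima at the two ends of the path.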